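Let us begin with what you can read straight off the drawing: `Fc1ccc([C:1]2=[CH:4][CH:2]=[CH:8][C@H:6]2[SiH3:5])cc1>>Fc1ccc([C:1]2=[CH:6][C@H:8]([SiH3:5])[CH:2]=[CH:4]2)cc1`. On the left you have a ring of five carbons. C6 is the one saturated ring carbon, and it carries the silyl group and one hydrogen. Its two ring neighbours are C1 and C8. C1 carries the fluorophenyl group, while C8 carries a single hydrogen. So the silicon stands next to the aryl-bearing carbon on one side and next to a plain hydrogen-bearing ring carbon on the other. C4 and C2 complete the ring, each with one hydrogen. The double bonds of the ring lie between C1 and C4 and between C2 and C8.

Now look at the right-hand side. You find the same five carbons in the same sequence around the ring, and the fluorophenyl group is still on C1. The silyl group now stands on C8, which has become the saturated ring carbon. C6 has kept its hydrogen and is joined to C1 by a double bond. The second double bond of the ring lies between C2 and C4.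

What has to happen to get from left to right? Si5-C6 breaks, and a new bond, Si5-C8, forms. Those are the two bonds drawn as lost and made. In the ring, C6-C1 rises to a double bond and C2-C4 rises to a double bond. C8-C2 drops to a single bond, and so does C4-C1. Notice also that C6 and C8 are directly bonded neighbours on both sides of the arrow.

The step drawn here, read from left to right, is a [1,5]-sigmatropic shift of a silyl group around a cyclopentadiene ring.

What would you expect from the structures alone? The forecaster pictured silicon bridging C6 and C8 in the transition state. It reasoned that silicon would keep bonding to both carbons at once. It concluded that one bond should lengthen at the rate the other shortens, with neither leading. It expected the transition state near the middle of the path, on the mistaken premise that reactant and product differ by a simple relabelling of the ring; in fact the fluorophenyl group makes them constitutional isomers. The forecaster expected one stage through one saddle point. It reasoned that such easy bridging should keep the barrier under what a carbon or a hydrogen would need, and it guessed a figure for the barrier on that footing.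

Now let us walk along the path in the calculation. Energies are given in electronic energy at B3LYP-D3(BJ)/def2-SVP in the gas phase, unless something else is named, and a barrier is counted from the minimum at the reactant end of the path. Bond orders are Wiberg bond orders in the IAO basis.

Keep your eye on silicon and its two carbons, C8 and C6. Where does silicon stand at our first stop? At 25% of the stretch of the path in which the bonds change the electronic energy at B3LYP-D3(BJ)/def2-SVP in the gas phase is 9.6 kcal/mol above the minimum at the reactant end of the path, with Si5-C8 at 2.34 Å (bond order 0.17), Si5-C6 at 2.00 Å (0.69).

Go on to the top of the profile. Where does the transition state lie? The transition state comes at 45% of the stretch of the path in which the bonds change. And how high is that top? The calculation gives a barrier of 14.7 kcal/mol in electronic energy above the minimum at the reactant end of the path at B3LYP-D3(BJ)/def2-SVP in the gas phase. Beside it stands a barrier of 12.6 kcal/mol in electronic energy above the minimum at the reactant end of the path at ωB97M-V/def2-TZVP//B3LYP-D3(BJ)/def2-SVP in the gas phase.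

Now the height of the top once more. The blind forecast of 13.0 kcal/mol for the barrier in electronic energy above the minimum at the reactant end of the path at B3LYP-D3(BJ)/def2-SVP in the gas phase came out 1.7 kcal/mol too low, which counts as a hit. On the place of the saddle point, the blind forecast that the transition state would be central holds: judged by how far the bond changes have come, the transition state is central. The forecast that the path would run in one stage holds: the path has a single stage.

Do the two silicon-carbon bonds change together or one after the other? Read the progress of each in turn. Si5-C8 reaches half of its change at 44% of the stretch of the path in which the bonds change. Si5-C6 reaches half of its change at 44% of that stretch. The blind forecast that the two bonds would change together along the path is left without a verdict here.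

Move on along the path and read the same two distances again. At 50% of the stretch of the path in which the bonds change the electronic energy at B3LYP-D3(BJ)/def2-SVP in the gas phase is 14.2 kcal/mol above the minimum at the reactant end of the path, with Si5-C8 at 2.09 Å (bond order 0.54), Si5-C6 at 2.21 Å (0.33).

At 50% of that stretch the path is not yet at its end: the energy there lies 12.6 kcal/mol above the minimum at the product end of the path. The step comes with a reaction energy of 1.6 kcal/mol in electronic energy between the minima at the two ends of the path at B3LYP-D3(BJ)/def2-SVP in the gas phase.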